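Which bonds have to be made and broken between the labelled atoms? You read them from the step as drawn: `CO[C:6](=[CH2:7])/[CH:8]=[CH:9]/C.CCOC(=O)[C:2]#[CH:3]>>CCOC(=O)[C:2]1=[CH:3][C@H:9](C)[CH:8]=[C:6](OC)[CH2:7]1`.

The step drawn here, read from left to right, is a Diels-Alder reaction with an alkyne as the dienophile.

Turning an acyl group about its bond to the alkyne carbon can give more than one saddle point, and only one of them is given here, so its barrier is not shown to be the lowest; in a check of twelve reactions of ester and ketone alkynes (b3lyp-d3bj with def2-svp, three starts each, one group turned) two or three were found, the next about as high as the lowest on ten.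

Take the left side. The molecule with C6, C7, C8 and C9 is the diene. C7 is a methylene end, double-bonded to C6; C6 carries a methoxy group and has a single bond to C8; C8 is double-bonded to C9, and C9 carries a methyl group and one hydrogen. Its partner is the alkyne: C2 carries the ethyl ester group, C3 carries a hydrogen, and a triple bond joins them. What is new on the right? C7-C2 forms, and C9-C3 forms. What is gone? No bond breaks outright, and no atom loses a partner. C7-C6 drops to a single bond, C8-C9 drops to a single bond, and C6-C8 rises to a double bond. C2-C3, a triple bond in the alkyne, is a double bond in the product. What do you have on the right, then? One molecule, a ring of six carbons, with C7 as the methylene between C2 and C6. In that ring C9 is drawn as a stereocentre, bearing its methyl group and one hydrogen.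

Electronic energies in the gas phase are used throughout; the geometries come from B3LYP-D3(BJ)/def2-SVP and stay the same at both levels; each reaction energy is taken between the separate, relaxed molecules of the two sides.

This step's reaction energy reads -71.8 kcal/mol at B3LYP-D3(BJ)/def2-SVP and -63.5 kcal/mol at B3LYP-D3(BJ)/def2-TZVP; the shift is +8.3 kcal/mol.

Among the 393 steps counted for this class, the same change of level shifts the reaction energy by +7.1 kcal/mol in the median, by +5.3 kcal/mol to +9.3 kcal/mol in eight of ten; among those counted, this step lies inside that span.

With a further step of this class in hand, the class's rule gives that step's reaction energy at B3LYP-D3(BJ)/def2-TZVP as the one at B3LYP-D3(BJ)/def2-SVP plus 7.1 kcal/mol, usually to within 2.2 kcal/mol, as far as that span reaches from the median; such a margin covers the move from one level to the other and says nothing of the error left at the second.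

On this step: -71.8 kcal/mol plus 7.1 kcal/mol gives -64.7 kcal/mol; at B3LYP-D3(BJ)/def2-TZVP the calculation gives -63.5 kcal/mol, a gap of 1.2 kcal/mol, inside the margin; taken over unchanged, the value at B3LYP-D3(BJ)/def2-SVP would lie 8.3 kcal/mol from the one at B3LYP-D3(BJ)/def2-TZVP.

How often such an estimate holds was counted on some computed cases of the class; for further cases it may hold less often.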